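Two bonds to hydrogen have to change in `C[O:3][C:9][CH2:2]c1cccc(C#N)c1>>C[O:3]/[CH:9]=[CH:2]\c1cccc(C#N)c1`: H2-C9 forms and H2-C2 breaks. In the reactant, C9 has two neighbours, O3 of the methoxy group and C2, and it carries no hydrogen. C2 carries H2, one other hydrogen and a benzene ring with a cyano group on it. In the product, the former H2 is bonded to C9, and C2 keeps its other hydrogen and the ring. C2-C9 rises to a double bond. As drawn, from left to right, this step is a 1,2-shift of hydrogen in a singlet carbene. The hydrogen moves between two neighbouring carbons and nothing is drawn as leaving or arriving, so reactant and product are isomers.

What stands open is a number, and one saddle point can carry several. How high is it above the reactant? Does that height move when functional and basis set are exchanged on the same geometries? Does it move in a continuum solvent? And how far does the path run on the product side?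

An energy needs its terms before it means anything: unless something else is named, an energy here is an electronic energy at ωB97M-V/def2-TZVP on geometries from B3LYP-D3(BJ)/def2-SVP in the gas phase and a barrier is counted from the reactant at its lowest located minimum. The climb from the carbene to the saddle point comes out as a barrier of 25.3 kcal/mol at ωB97M-V/def2-TZVP//B3LYP-D3(BJ)/def2-SVP in the gas phase, in electronic energy, above the reactant at its lowest located minimum.

Now the geometries stay as they are, and only the energy evaluation changes. Across the five levels on hand, the barrier in electronic energy above the reactant at its lowest located minimum in the gas phase, always with the saddle point and the minima on both sides as optimised at B3LYP-D3(BJ)/def2-SVP, comes to 23.6 kcal/mol at B3LYP-D3(BJ)/def2-SVP, 25.1 kcal/mol at B3LYP-D3(BJ)/def2-TZVP, 21.4 kcal/mol at PBE0-D3(BJ)/def2-SVP, 24.6 kcal/mol at ωB97X-D/def2-TZVP and 25.3 kcal/mol at ωB97M-V/def2-TZVP. Each value can also be read against the level on which the geometries were optimised, the reference for the three comparisons that come next. The first keeps the functional and exchanges the basis set: set against B3LYP-D3(BJ)/def2-SVP, B3LYP-D3(BJ)/def2-TZVP//B3LYP-D3(BJ)/def2-SVP raises the barrier, counted from the reactant at its lowest located minimum, by 1.5 kcal/mol; both barriers are in electronic energy in the gas phase. The second keeps the basis set and exchanges the functional: set against B3LYP-D3(BJ)/def2-SVP, PBE0-D3(BJ)/def2-SVP//B3LYP-D3(BJ)/def2-SVP lowers the barrier, counted from the reactant at its lowest located minimum, by 2.2 kcal/mol; both barriers are in electronic energy in the gas phase. The third exchanges both: set against B3LYP-D3(BJ)/def2-SVP, ωB97X-D/def2-TZVP//B3LYP-D3(BJ)/def2-SVP moves the barrier, counted from the reactant at its lowest located minimum, by 1.0 kcal/mol: the two values count as about the same; both barriers are in electronic energy in the gas phase.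

The medium remains, examined with two continuum models for each of two solvents. For the first solvent, going from the gas phase to a conductor-like polarizable continuum model of acetonitrile at B3LYP-D3(BJ)/def2-SVP, in electronic energy, moves the barrier, counted from the reactant at its lowest located minimum, by 0.1 kcal/mol: the two values count as about the same. The other model of that solvent completes the pair: going from the gas phase to the SMD (solvation model based on density) continuum model of acetonitrile at B3LYP-D3(BJ)/def2-SVP, in electronic energy, moves the barrier, counted from the reactant at its lowest located minimum, by 0.3 kcal/mol: the two values count as about the same. With the second solvent, going from the gas phase to a conductor-like polarizable continuum model of toluene at B3LYP-D3(BJ)/def2-SVP, in electronic energy, moves the barrier, counted from the reactant at its lowest located minimum, by 0.0 kcal/mol: the two values count as about the same. Its other model closes the series: going from the gas phase to the SMD (solvation model based on density) continuum model of toluene at B3LYP-D3(BJ)/def2-SVP, in electronic energy, moves the barrier, counted from the reactant at its lowest located minimum, by 0.3 kcal/mol: the two values count as about the same.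

There remains the place where the step leads. The step ends with a -50.6 kcal/mol reaction energy at B3LYP-D3(BJ)/def2-SVP in the gas phase, in electronic energy, between the minima at the two ends of the path. The calculation also finds a -45.9 kcal/mol reaction energy at ωB97M-V/def2-TZVP//B3LYP-D3(BJ)/def2-SVP in the gas phase, in electronic energy, between the minima at the two ends of the path.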